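`C[C@:3]1(c2cccnc2)[CH:7]=[CH:8][C:9]1=O`

C3 bears a methyl group and a pyridine ring, bound through a ring carbon; its neighbour C9 bears the carbonyl oxygen, and C7 and C8 each bear one hydrogen. The step as drawn is `C[C@:3]1(c2cccnc2)[CH:7]=[CH:8][C:9]1=O>>C/[C:3](c1cccnc1)=[CH:7]/[CH:8]=[C:9]=O`. As drawn, from left to right, this step is an electrocyclic ring opening of a cyclobutenone to a vinylketene. The reactant is a four-membered cyclic ketone with one carbon-carbon double bond in its ring. C3 is the stereocentre of this molecule, with four different groups on it. The product is an open chain: a ketene unit, in which C9 is doubly bonded to both C8 and the oxygen, is attached through C8-C7 to a trisubstituted alkene. One bond breaks, C9-C3, and the ring opens there. No bond forms between atoms that were unbonded on the reactant side. C7-C3 rises to a double bond. C8-C7 drops to a single bond. C9-C8 rises to a double bond. The stereocentre is gone on the product side, where C3 is an alkene carbon. The drawing places the methyl group and C8 on opposite sides of C7-C3, with the pyridine ring on the same side as C8. The two reaction energies told here are taken between the minima at the two ends of the path, as the product side's energy less the reactant side's; the level is B3LYP-D3(BJ)/def2-SVP in the gas phase, for geometries and harmonic frequencies too; the class is one in which one molecule becomes another. A correction of -0.9 kcal/mol leads from this step's reaction energy of -7.4 kcal/mol in electronic energy to -8.3 kcal/mol with zero-point energy. The correction is a change in zero-point energy, the energy that every vibration keeps even at absolute zero: no molecule is gained or lost here, so the correction reflects stiffer or softer vibrations, not more or fewer of them. For the 550 computed steps of whatever class in which one molecule becomes another, the largest with 23 non-hydrogen atoms, the median of the corrections is +0.3 kcal/mol and four in five fall between -1.0 kcal/mol and +2.1 kcal/mol; for any such step of a class not counted here the electronic reaction energy stands as the estimate; margin 1.8 kcal/mol. In this one class 127 steps are counted: median correction -0.9 kcal/mol, four fifths of them between -1.3 kcal/mol and -0.5 kcal/mol; this step lies inside that range. The class's rule gives a further step's reaction energy with zero-point energy as its electronic reaction energy less 0.9 kcal/mol, give or take 0.4 kcal/mol, that range's farthest reach from its median; what the margin covers is the correction's spread, not the error of a reaction energy. On this step the coarser rule adds nothing: -7.4 kcal/mol against -8.3 kcal/mol computed, 0.9 kcal/mol apart, inside the coarser rule's margin of 1.8 kcal/mol. With the class's median, -7.4 kcal/mol less 0.9 kcal/mol, the estimate for this step, -8.3 kcal/mol, meets the computed value to the tenth; the nearer estimate is the class's.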